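Which bonds have to be made and broken, by atom label, in the step `COC(=O)[C@H]1[C@H](C(C)=O)[C@@H:2]2[CH:8]=[N:9][C@@:7]1(C)[N:3]=[N:5]2>>COC(=O)[C@H]1[C@H](C(C)=O)[CH:2]=[CH:8][N:9]=[C:7]1C.[N:5]#[N:3]`, and what barrier does the calculation give for it?

As drawn, from left to right, this step is a retro-Diels-Alder loss of dinitrogen from the bicyclic adduct of an azine and an alkene.

The bonds C7-N3 and N5-C2 break, and between atoms that stand unbonded in the reactant no new bond is made. The reactant is a bicycle with C2 and C7 as its bridgeheads. Three two-atom bridges join them: N3 and N5, linked by a double bond; C8 and N9, also linked by a double bond, with C8 on C2 and N9 on C7; and two unlabelled ring carbons. N3 sits on C7 and N5 on C2. Each pair of bridges closes a six-membered ring, so the drawing holds three such rings. C2 bears one hydrogen, and so does C8. C7 bears a methyl group and no hydrogen. The unlabelled ring carbon on C7 bears the methyl ester group, and the one on C2 bears the acetyl group; each of these two carbons also bears one hydrogen.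

N3 and N5 leave as dinitrogen, joined by a triple bond. C2-C8 rises to a double bond, C7-N9 rises to a double bond, and C8-N9 drops to a single bond. What is new in the organic product is a monocycle: one six-membered ring holding these two double bonds, with C2 and C7 each joined to three neighbours.

The geometries come from B3LYP-D3(BJ)/def2-SVP; the barriers, electronic energies in the gas phase, count from the reactant at its lowest located minimum. The barrier of this step: 7.2 kcal/mol at B3LYP-D3(BJ)/def2-SVP; 10.9 kcal/mol at ωB97M-V/def2-TZVP; the move, +3.7 kcal/mol. Over 376 steps of the class, computed alike, that change has a median of +3.3 kcal/mol; its middle eight tenths run from +2.8 kcal/mol to +3.8 kcal/mol: this step lies inside that span. The barrier at ωB97M-V/def2-TZVP of a next step computed alike is estimated by its barrier at B3LYP-D3(BJ)/def2-SVP with the class's median added, give or take 0.5 kcal/mol: it held in eight of ten or more of these steps. Left as it stands, this step's 7.2 kcal/mol at B3LYP-D3(BJ)/def2-SVP lies 3.7 kcal/mol from its barrier at ωB97M-V/def2-TZVP; once the median is added the distance is 0.4 kcal/mol (the sum: 10.5 kcal/mol): within the allowance. This step is itself among the 376 steps counted.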